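First thought on seeing this drawing, `COC(=O)c1ccc(-[c:1]2[n:2][n:7][cH:10][n:11][n:3]2)cc1.[CH:5]#[CH:8]>>COC(=O)c1ccc([C@:1]23[N:2]=[N:7][C@H:10]([N:11]=[N:3]2)[CH:8]=[CH:5]3)cc1`, from a forecaster with only the structures: four ring nitrogens should leave that ring short of electrons. The step drawn here, read from left to right, is a Diels-Alder reaction of an azine with an alkyne. Partner A is `COC(=O)c1ccc(-[c:1]2[n:2][n:7][cH:10][n:11][n:3]2)cc1`, which bears C1, N2, N3, N7, C10 and N11, and partner B is `[CH:5]#[CH:8]`, which bears C5 and C8.

Before going on, read the drawing with me. C1 carries the aryl ring with its ester group, and C10 carries only a hydrogen. Two bonds form, C1-C5 and C10-C8, so partner B ends up as a bridge between C1 and C10. In the product, C5-C8 is drawn as a double bond. N2-N7 and N3-N11 are drawn as double bonds as well, one in each bridge of nitrogens.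

What height of barrier would you guess from that alone? The forecaster reasoned that the ester group would pull further electron density out of the ring. Partner B would bring no donor to raise its occupied orbital, and the forecaster reasoned that the frontier gap would stay moderate. From that gap the forecaster inferred a figure for the barrier.

What about the two new bonds? The forecaster expected C1-C5 to be somewhat longer than C10-C8 at the transition state, since the aryl group should delocalize some charge. The difference should stay slight, since partner B should offer no bias of its own.

And where on the path should the transition state sit? The forecaster reasoned that two new carbon-carbon sigma bonds should make the step strongly exothermic. The transition state should then come early, with long forming bonds.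

Now let us turn to the calculation, and take the overall shape of the path to begin with. The path has a single stage.

How do you put a figure on the climb? Here is the footing for the energies: what follows is electronic energy at ωB97M-V/def2-TZVP on geometries from B3LYP-D3(BJ)/def2-SVP in the gas phase, with each barrier counted from the separated molecules, wherever nothing else is named. What does the climb cost each partner? The 18.7 kcal/mol of electronic energy to distort partner A, the 9.2 kcal/mol of electronic energy to distort partner B and the electronic interaction energy of -13.9 kcal/mol between them add up to the barrier of 14.0 kcal/mol in electronic energy above the separated molecules at B3LYP-D3(BJ)/def2-SVP in the gas phase.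

Your headline figure is a barrier that comes to 17.1 kcal/mol in electronic energy above the separated molecules at ωB97M-V/def2-TZVP//B3LYP-D3(BJ)/def2-SVP in the gas phase. The blind forecast of 17.5 kcal/mol for the barrier in electronic energy above the separated molecules at ωB97M-V/def2-TZVP//B3LYP-D3(BJ)/def2-SVP in the gas phase came out 0.4 kcal/mol too high, which counts as a hit.

And the step as a whole? It carries a -38.4 kcal/mol reaction energy in electronic energy between the separate, relaxed molecules of the two sides at ωB97M-V/def2-TZVP//B3LYP-D3(BJ)/def2-SVP in the gas phase.

Now look at the saddle point itself. The optimised structure has C1-C5 measuring 2.23 Å at the transition state. The forecast of 2.30 Å for C1-C5 came out 0.07 Å too long, which counts as a hit.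

Next comes the other new bond, with C10-C8 measuring 2.08 Å. The forecast of 2.22 Å for C10-C8 came out 0.14 Å too long, which counts as a hit.

For scale, the finished bonds show C1-C5 measuring 1.49 Å at the product end of the path and C10-C8 measuring 1.48 Å.

How far have the electrons moved by the saddle point? You need one convention here: charges are IAO charges and bond orders are Wiberg bond orders in the IAO basis, at B3LYP-D3(BJ)/def2-SVP. Has charge passed between the partners? Partner A has taken up 0.09 e of charge at the transition state, and partner B has given up 0.09 e of charge at the transition state.

What of the bonds inside the ring? The two nitrogen pairs show an N3-N11 bond order of 1.61 at the transition state and an N2-N7 bond order of 1.61. Partner B keeps a C5-C8 bond order of 2.54.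

And the new bonds? The calculation has a C1-C5 bond order of 0.29 and a C10-C8 bond order of 0.37. C1-C5 stands at 29% of its change in bond order, and C10-C8 stands at 35% of its change in bond order. The two forming bonds have made 32% of their change in bond order on average.

So what is the look of the transition state? The blind forecast that the transition state would be early holds: the transition state is early.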